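`C/[N:7]=[N+:4](\C)[N-:5]C(=O)C(F)(F)F.C[CH:3]=[CH2:1]`

Both reactions keep the same alkene, `C[CH:3]=[CH2:1]`, and the same chain of three nitrogens, N7, N4 and N5, with a methyl group on N7 and another on N4. C3 bears the methyl group of the alkene and C1 is its methylene end. As drawn, N7 is double-bonded to N4, N4 carries the positive charge and N5 the negative one. The two reactions are `C/[N:7]=[N+:4](\C)[N-:5]C(=O)C(F)(F)F.C[CH:3]=[CH2:1]>>C[N:7]1[N:4](C)[N:5](C(=O)C(F)(F)F)[C@@H:3](C)[CH2:1]1` and `CCC[N-:5]/[N+:4](C)=[N:7]/C.C[CH:3]=[CH2:1]>>CCC[N:5]1[N:4](C)[N:7](C)[CH2:1][C@@H:3]1C`. In each, N7-C1 and N5-C3 form and a ring of five atoms closes, N7-N4 drops to a single bond and C1-C3 drops to a single bond.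

What differs? Only the group on N5. In one member N5 carries a trifluoroacetyl group, a carbonyl carbon with a trifluoromethyl group on it; in the other it carries a propyl group, a chain of three carbons. N5 gains a bond in this step: the change sits directly on a reacting atom. How high is the barrier in each member? How long is each new bond at the transition state? What charge sits on the reacting atoms, and where does each step end?

The barrier comes first. For the energies, here the level is ωB97M-V/def2-TZVP//B3LYP-D3(BJ)/def2-SVP in the gas phase, energies are told in electronic energy and a barrier is measured from the separated molecules, save where something else is named. In the calculation, from the trifluoroacetyl member to the propyl member the barrier in electronic energy above the separated molecules at ωB97M-V/def2-TZVP//B3LYP-D3(BJ)/def2-SVP in the gas phase goes up by 8.0 kcal/mol, from 12.1 kcal/mol to 20.1 kcal/mol. Beside it, the barrier in electronic energy above the separated molecules at B3LYP-D3(BJ)/def2-SVP in the gas phase for the propyl member, 15.4 kcal/mol, is higher than that for the trifluoroacetyl member, 5.0 kcal/mol.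

The transition states come next, and with them bond lengths and charges: the bond orders are of Wiberg's kind, in the IAO basis and the charges are IAO charges, at B3LYP-D3(BJ)/def2-SVP. Start with the bond at the changed atom, N5-C3. How long is it in each member? N5-C3 at the transition state of the propyl member, 2.14 Å, is shorter than that bond at the transition state of the trifluoroacetyl member, 2.18 Å.

And the other new bond, at the opposite end of the chain? The two members are about the same in the N7-C1 distance, the charge on N5 and the charge on C1, all at the transition state.

Inside each member the two distances can be set against each other. N5-C3 at the transition state of the trifluoroacetyl member, 2.18 Å, is longer than N7-C1, 2.11 Å. N5-C3 at the transition state of the propyl member, 2.14 Å, is longer than N7-C1, 2.10 Å, and N7-C1 and N5-C3 are about equally far along at the transition state of the propyl member.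

How far along the path does each saddle point stand? The transition state of the trifluoroacetyl member is early, and the transition state of the propyl member is central.

Where does each step end? For the finished ring, the reaction energy in electronic energy between the separate, relaxed molecules of the two sides at ωB97M-V/def2-TZVP//B3LYP-D3(BJ)/def2-SVP in the gas phase for the propyl member, -36.5 kcal/mol, is higher than that for the trifluoroacetyl member, -50.6 kcal/mol.

Which charges differ between the members? On the alkene carbon that meets N5, the charge on C3 at the transition state of the propyl member, -0.12 e, is more negative than that at the transition state of the trifluoroacetyl member, -0.08 e. At N7, the nitrogen that meets C1, the charge on N7 at the transition state of the propyl member, -0.24 e, is more negative than that at the transition state of the trifluoroacetyl member, -0.19 e.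

Does the charge on N7 go along with the barrier in this pair?

In this pair the lower barrier in electronic energy above the separated molecules at ωB97M-V/def2-TZVP//B3LYP-D3(BJ)/def2-SVP in the gas phase goes with the less negative charge on N7 at the transition state.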